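`Br[C:5]#[N+:1][O-:2].CN(C)C(=O)[CH:7]=[C:3](C)C`

Bromine sits on C5 of the nitrile oxide, with N1 and then O2 beyond it, while two methyl groups sit on C3 of the alkene and the dimethylamide group sits on C7, as the drawn step shows: `Br[C:5]#[N+:1][O-:2].CN(C)C(=O)[CH:7]=[C:3](C)C>>CN(C)C(=O)[C@@H:7]1[O:2][N:1]=[C:5](Br)[C:3]1(C)C`. As drawn, from left to right, this step is a 1,3-dipolar cycloaddition of a nitrile oxide to an alkene. Two bonds form, C5-C3 and O2-C7, while C3-C7 drops to a single bond and N1-C5 drops from a triple to a double bond. The product holds a five-membered ring of C7, O2, N1, C5 and C3.

The forecaster reasoned that the bromine on C5 would lower the orbitals of the dipole. It reasoned that the alkene would be rather electron-poor and that the interaction would be weakly polarized. The forecaster concluded that closed-shell repulsion and distortion would make up the cost of the climb. It judged that bonding C5 to the substituted C3 would add to that cost. The forecaster expected the reaction to release energy. It reasoned that two pi bonds would give way to two new sigma bonds. It thought that the methyl groups and the lost conjugation of the amide with the alkene would take back a part of that gain.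

Here the level is ωB97M-V/def2-TZVP//B3LYP-D3(BJ)/def2-SVP in the gas phase, energies are told in electronic energy and a barrier is measured from the separated molecules, save where something else is named. The climb to the saddle point is an 11.5 kcal/mol barrier above the separated molecules, in electronic energy at ωB97M-V/def2-TZVP//B3LYP-D3(BJ)/def2-SVP in the gas phase. The blind forecast of 14.0 kcal/mol for the barrier in electronic energy above the separated molecules at ωB97M-V/def2-TZVP//B3LYP-D3(BJ)/def2-SVP in the gas phase came out 2.5 kcal/mol too high.

The same saddle point can be quoted in other kinds of energy. Adding the zero-point term yields a 12.3 kcal/mol barrier above the separated molecules, in electronic energy with zero-point energy at ωB97M-V/def2-TZVP//B3LYP-D3(BJ)/def2-SVP in the gas phase. The step then shows an 11.5 kcal/mol barrier above the separated molecules, in enthalpy at ωB97M-V/def2-TZVP//B3LYP-D3(BJ)/def2-SVP in the gas phase. Next comes a 24.4 kcal/mol barrier above the separated molecules, in free energy (harmonic, 1 atm) at ωB97M-V/def2-TZVP//B3LYP-D3(BJ)/def2-SVP in the gas phase. Treating the low modes apart gives a 24.8 kcal/mol barrier above the separated molecules, in free energy (low modes after Grimme, 1 atm) at ωB97M-V/def2-TZVP//B3LYP-D3(BJ)/def2-SVP in the gas phase.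

The standard state of a free energy fixes the concentration or pressure to which each dissolved species is referred. With the standard state changed, the step has a 22.5 kcal/mol barrier above the separated molecules, in free energy (harmonic, 1 M) at ωB97M-V/def2-TZVP//B3LYP-D3(BJ)/def2-SVP in the gas phase. The low-mode treatment on that footing gives a 22.9 kcal/mol barrier above the separated molecules, in free energy (low modes after Grimme, 1 M) at ωB97M-V/def2-TZVP//B3LYP-D3(BJ)/def2-SVP in the gas phase.

The count can also start from the complex that the two molecules form. From that zero the calculation has a 19.0 kcal/mol barrier above the complex of the two partners, in electronic energy at ωB97M-V/def2-TZVP//B3LYP-D3(BJ)/def2-SVP in the gas phase. The free-energy count from the complex stands at a 20.4 kcal/mol barrier above the complex of the two partners, in free energy (harmonic, 1 M) at ωB97M-V/def2-TZVP//B3LYP-D3(BJ)/def2-SVP in the gas phase.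

The step leads to the ring. The calculation arrives at a -55.6 kcal/mol reaction energy between the separate, relaxed molecules of the two sides, in electronic energy at ωB97M-V/def2-TZVP//B3LYP-D3(BJ)/def2-SVP in the gas phase. The blind forecast of -46.0 kcal/mol for the reaction energy in electronic energy between the separate, relaxed molecules of the two sides at ωB97M-V/def2-TZVP//B3LYP-D3(BJ)/def2-SVP in the gas phase came out 9.6 kcal/mol too high. The path closes on a -45.2 kcal/mol reaction energy between the minima at the two ends of the path, in electronic energy at ωB97M-V/def2-TZVP//B3LYP-D3(BJ)/def2-SVP in the gas phase. The geometry level records a -35.2 kcal/mol reaction energy between the minima at the two ends of the path, in electronic energy at B3LYP-D3(BJ)/def2-SVP in the gas phase.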